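Two bonds have to be dealt with in `N[O:2][C:3](=O)[N:1]=[CH2:5]>>N[O:2][CH2:5][N:1]=[C:3]=O`: C5-O2 has to be made, and C3-O2 has to be broken. A class means here the same pattern of bonds that form, break or change their order, between the same elements; its members are steps of two public data sets, computed anew.

The reactant is an open chain. Reading it from the left, an amino group sits on O2, joined to it by a single nitrogen-oxygen bond. O2 is tied to C3, the carbonyl carbon. C3 carries three neighbours: O2, the carbonyl oxygen and N1. N1 carries a double bond to C5, and C5 is a methylene end with two hydrogens. O2 and C5 stand at the two ends of a chain of four atoms, O2, C3, N1 and C5, and in the reactant they share no bond.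

O2 keeps its amino group through the step and exchanges one carbon partner for the other: C3-O2 breaks and C5-O2 forms. In the same step C5-N1 drops to a single bond and C3-N1 rises to a double bond. The nitrogen-oxygen bond and the carbonyl oxygen stay in place as drawn, and every hydrogen stays on the atom that bears it. At the saddle point the reacting atoms form a ring of four atoms: O2, C3, N1 and C5.

The product `N[O:2][CH2:5][N:1]=[C:3]=O` is again an open chain, and what is new in it is an isocyanate group: C3 now bears two double bonds, one to N1 and one to its oxygen. C5 now bears O2, N1 and its two hydrogens.

Geometries from B3LYP-D3(BJ)/def2-SVP; on them electronic energies in the gas phase, barriers from the minimum at the reactant end of the path. This step's barrier reads 41.3 kcal/mol at B3LYP/def2-SVP and 41.1 kcal/mol at B3LYP-D3(BJ)/def2-SVP, a move by -0.2 kcal/mol. Among the 72 steps of its class computed alike the median move is -0.7 kcal/mol; between -1.3 kcal/mol and -0.2 kcal/mol lie eight of ten: this step lies at the upper edge of that span. The barrier at B3LYP/def2-SVP with the class's median added came within 0.6 kcal/mol of the barrier at B3LYP-D3(BJ)/def2-SVP in eight of ten or more of these steps: allow for as much on a next step of the class. For this step the sum is 40.6 kcal/mol and the barrier at B3LYP-D3(BJ)/def2-SVP 41.1 kcal/mol: 0.5 kcal/mol apart, within the allowance; taken as it is, the barrier at B3LYP/def2-SVP misses that at B3LYP-D3(BJ)/def2-SVP by 0.2 kcal/mol; this step is itself among the 72 steps counted.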